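`[Rh+2:3]<-1<-2<-3<-4(<-[cH]5[cH-]1[cH]2[cH]4[cH]35)([O:1]C(C(C)(C)C)=[O:7])<-[n:4]1c(ccnc1-c1[cH:6]cncc1)[NH:5]C(N(CC)CC)=O`

Both sides of this step keep the same frame: the cyclopentadienyl ring stays on Rh3, N4 of the pyrimidine stays on the metal, and the urea with its two ethyl groups and H5 stays on the pyrimidine ring. Here is the step: `[Rh+2:3]<-1<-2<-3<-4(<-[cH]5[cH-]1[cH]2[cH]4[cH]35)([O:1]C(C(C)(C)C)=[O:7])<-[n:4]1c(ccnc1-c1[cH:6]cncc1)[NH:5]C(N(CC)CC)=O>>[Rh+2:3]<-1<-2<-3<-45(<-[cH]6[cH]4[cH-]3[cH]2[cH]61)(<-[n:4]1c(ccnc1-c1ccnc[c:6]15)[NH:5]C(=O)N(CC)CC)<-[O:1]=C(C(C)(C)C)[OH:7]`. What happens here is a metalation of an aromatic carbon by rhodium, with the proton passed to a bound carboxylate. At the start Rh3 holds cyclopentadienyl and pivalate. The source of the energies and structures is the neural network potential OrbMol v2. The drawing omits it, but at the start C6 is in contact with Rh3. By the drawing, Rh3-C6 and H6-O7 form, and C6-H6 breaks. The whole bears a single positive charge overall, and no counterion was included. Opening the carboxylate chelate comes before this step and is not in the barrier.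

Shown a note on the starting form, the drawing and the kind of step, and no number, the forecaster saw a trivalent rhodium cation under a bare cyclopentadienyl ring, less electron-rich and less crowded than a permethylated one, and judged it electrophilic enough to hold the arene well. It read the pivalate as held through O1, with O7 free and strongly basic, which left the ring of Rh3, O1, the carboxyl carbon, O7, H6 and C6 almost set up, and it took the early touch at C6 to mean that most of the cost of opening a site and rotating the pyridine ring had been paid. It then judged the pyridine ring electron-poor, which made H6 fairly acidic and pointed to a proton-transfer character with an early-to-middle saddle point. Against that it set some strain from the ring twist needed to form the metallacycle with N4, and a possible hydrogen bond from the urea nitrogen-hydrogen to the pivalate oxygen, which would steady the starting minimum and raise the barrier a little. For the product it pictured a strong rhodium-aryl bond, a planar chelate and the neutral acid still held through its carbonyl oxygen O1, and it reasoned that the weaker donor power of an acid in a gas-phase cation would be offset by the strong bond to the electron-poor aryl, leaving the step mildly downhill. At the transition state it pictured the new metal-carbon bond almost fully formed and the old carbon-hydrogen bond clearly stretched.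

Now the calculation. OrbMol v2 imitates ωB97M-V/def2-TZVPD, and a small network trained at this level on similar steps corrected the electronic energies. Zero-point energy is left out of the electronic energies, while a hydrogen moves in this step. Gas-phase electronic energy is meant, measured from the first minimum. The step costs an 8.1 kcal/mol barrier. The barrier belongs to a single initial conformer. On the barrier the forecaster said 11.0 kcal/mol, which is 2.9 kcal/mol too high. The step ends 10.4 kcal/mol below its start, which leaves a barrier of 18.5 kcal/mol for the way back. On the end minus the start the forecaster gave -4.0 kcal/mol, which is 6.4 kcal/mol too high.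

On to the geometry. Rh3-C6 passes from 2.45 Å through 2.19 Å at the saddle point to 2.03 Å. The guess for Rh3-C6 in the transition state, 2.18 Å, came out 0.01 Å too short. In the reactant form C6-H6 is 1.08 Å, at the transition state 1.28 Å. The guess for C6-H6 at the saddle, 1.33 Å, turned out 0.05 Å too long. At the saddle point H6-O7 is 1.39 Å, in the product form 0.98 Å. The angle C6-H6-O7 is 166° at the transition state. Rh3-O1 goes from 2.04 Å through 2.08 Å at the saddle point to 2.14 Å. The angle N4-Rh3-C6 is 77° in the transition state and 79° in the product form. The angle O1-Rh3-C6 measures 102° in the transition structure. For the urea idea from the forecast, the contact H5···O1 is 2.1 Å in the reactant form, 2.1 Å in the transition structure and 2.3 Å in the product form. The other steps of the cycle were not computed.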